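`C[C:3]#[N+:7][CH2-:2].O=[N+]([O-])c1ccc([C:8]#[CH:5])cc1>>C[C:3]1=[N:7][CH2:2][C:8](c2ccc([N+](=O)[O-])cc2)=[CH:5]1`

`C[C:3]#[N+:7][CH2-:2].CC(C)[C:8]#[CH:5]>>CC(C)[C:8]1=[CH:5][C:3](C)=[N:7][CH2:2]1`

One class holds both reactions shown: taken from left to right as drawn, either one is a 1,3-dipolar cycloaddition of a nitrile ylide to an alkyne.

The single change between the two reactions is the group on C8: the 4-nitrophenyl member carries a 4-nitrophenyl group there, the isopropyl member an isopropyl group. The left-hand side of each holds two molecules. One is the same nitrile ylide in both members: C3 bears a methyl group and is triply bonded to N7, which bears a formal positive charge and is bonded to the methylene carbon C2, which bears a formal negative charge. The other is a terminal alkyne, with a hydrogen on C5 and the varied group on C8. The right-hand side of each is one neutral molecule with a five-membered ring. That ring runs C3, N7, C2, C8, C5 and back to C3. The two bonds that the right-hand side has and the left-hand side has not are C3-C5 and C2-C8. No bond between two atoms is gone. C5-C8 is drawn triple on the left-hand side and double on the right-hand side, and the triple bond at N7 is drawn double on the right-hand side. The group stands directly on C8, an atom whose bonds change, on both sides of both reactions. In the 4-nitrophenyl member it is attached through a benzene ring carbon, with the nitro group para to that carbon and further off. In the isopropyl member it is attached through the carbon that bears the two methyl groups.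

Reaction energies are ranked with their signs, the more negative being the lower, and not ranked at 1.0 kcal/mol or less apart; the four reaction energies are electronic energies, computed for the gas phase; the structures of reactants and products were optimised once, at B3LYP-D3(BJ)/def2-SVP, and both levels use them; right-hand side less left-hand side, taken between the separate, relaxed molecules of the two sides: that is either member's reaction energy.

The 4-nitrophenyl member's reaction energy at M06-2X/def2-TZVP amounts to -93.4 kcal/mol, the isopropyl member's to -91.8 kcal/mol, so that the 4-nitrophenyl member lies 1.6 kcal/mol lower.

The 4-nitrophenyl member has a reaction energy of -98.0 kcal/mol at ωB97M-V/def2-TZVP, the isopropyl member one of -96.6 kcal/mol; the two differ by 1.4 kcal/mol, with the 4-nitrophenyl member the lower.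

Run the isopropyl member's reaction forwards and the 4-nitrophenyl member's backwards, on paper: the energy of that exchange is the isopropyl member's reaction energy less the 4-nitrophenyl member's.

From M06-2X/def2-TZVP to ωB97M-V/def2-TZVP, -4.6 kcal/mol is the shift of the 4-nitrophenyl member's reaction energy and -4.8 kcal/mol that of the isopropyl member's; that takes the difference from +1.6 kcal/mol to +1.4 kcal/mol: a change of 0.2 kcal/mol.

For this class the count runs over 330 pairs, which draw on 305 reactions: 0.2 kcal/mol is the median size of a difference's change, 4.7 kcal/mol that of a reaction energy's shift; in eight pairs out of ten the change is 0.5 kcal/mol or less; for the 187 pairs that can be ranked at M06-2X/def2-TZVP, the ranking at ωB97M-V/def2-TZVP is the same in 174, reversed in none and too close to call in 13; this pair is one of the pairs counted for the class.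

Looking ahead to the next pair of this class, no correction is applied: the difference at M06-2X/def2-TZVP is taken over at ωB97M-V/def2-TZVP, and eight times out of ten that misses by 0.5 kcal/mol or less; the lower member stays the lower in 174 of 187 pairs that can be ranked; one reaction energy alone shifts by 4.7 kcal/mol in the median, at least double the 0.2 kcal/mol of a difference; what is measured is the change of level, not the error of either level.

The rule, applied to this pair, misses by 0.2 kcal/mol, within the 0.5 kcal/mol allowed; at M06-2X/def2-TZVP as at ωB97M-V/def2-TZVP, the lower reaction energy belongs to the 4-nitrophenyl member.

How often such an estimate holds was counted on some computed cases of the class; for further cases it may hold less often.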